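At the saddle point of the step `[N-:9]=[N+:2]=[O:1].CC(C)O[CH:5]=[CH2:6]>>CC(C)O[C@@H:5]1[O:1][N:2]=[N:9][CH2:6]1`, the reacting atoms form a ring of five: O1, N2, N9, C6 and C5. The step drawn here, read from left to right, is a 1,3-dipolar cycloaddition of nitrous oxide to an alkene. In `[N-:9]=[N+:2]=[O:1]` the chain of three atoms has N2 in its centre, with N9 and O1 as its two ends. In `[CH2:6]=[CH:5]OC(C)C` the carbon C5 carries the isopropoxy oxygen, and C6 is the methylene end of the double bond. The drawing joins end to end: O1-C5 forms, and N9-C6 forms. C5-C6 drops to a single bond, and O1-N2 drops to a single bond as well. N9-N2 is drawn double on both sides. The product is `CC(C)O[C@H:5]1[CH2:6][N:9]=[N:2][O:1]1`, in which C5 is bonded to the isopropoxy oxygen and to O1, while C6 is bonded to N9.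

How high is the barrier to this step, what reaction energy belongs to it, and how far do these numbers differ from one level of theory to the next? The saddle point and the minima on both sides were optimised at B3LYP-D3(BJ)/def2-SVP in the gas phase. Unless the sentence names something else, read every energy as electronic energy at B3LYP-D3(BJ)/def2-SVP in the gas phase and every barrier as measured from the separated molecules. For the climb to the saddle point, the calculation arrives at a barrier that comes to 20.2 kcal/mol in electronic energy above the separated molecules at B3LYP-D3(BJ)/def2-SVP in the gas phase. The passage from the left side of the step to the right side comes with a reaction energy that comes to -10.9 kcal/mol in electronic energy between the separate, relaxed molecules of the two sides at B3LYP-D3(BJ)/def2-SVP in the gas phase.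

Two further levels enter as single points on the optimised structures, taken here one after the other. What does PBE0-D3(BJ)/def2-TZVP give for the step? Its single points yield a barrier that comes to 22.8 kcal/mol in electronic energy above the separated molecules at PBE0-D3(BJ)/def2-TZVP//B3LYP-D3(BJ)/def2-SVP in the gas phase. For the two sides of the step, they yield a reaction energy that comes to -13.9 kcal/mol in electronic energy between the separate, relaxed molecules of the two sides at PBE0-D3(BJ)/def2-TZVP//B3LYP-D3(BJ)/def2-SVP in the gas phase. In electronic energy in the gas phase, the change from B3LYP-D3(BJ)/def2-SVP to PBE0-D3(BJ)/def2-TZVP//B3LYP-D3(BJ)/def2-SVP raises the barrier, counted from the separated molecules, by 2.6 kcal/mol. What, then, does ωB97M-V/def2-TZVP give for the same two quantities? The saddle point now comes with a barrier that comes to 26.0 kcal/mol in electronic energy above the separated molecules at ωB97M-V/def2-TZVP//B3LYP-D3(BJ)/def2-SVP in the gas phase. The two sides of the step come with a reaction energy that comes to -15.7 kcal/mol in electronic energy between the separate, relaxed molecules of the two sides at ωB97M-V/def2-TZVP//B3LYP-D3(BJ)/def2-SVP in the gas phase. In electronic energy in the gas phase, the change from B3LYP-D3(BJ)/def2-SVP to ωB97M-V/def2-TZVP//B3LYP-D3(BJ)/def2-SVP raises the barrier, counted from the separated molecules, by 5.8 kcal/mol.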